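On the drawing, `n1c(c(n([C@H](CC)C2CC2)c[c:7]1[Cl:3])=O)N(CC)c1cc(c(cc1C)C)C.C([NH2:5])CC>>c1(n[c:7]([NH2+:5]CCC)cn([C@@H](C2CC2)CC)c1=O)N(c1c(cc(C)c(C)c1)C)CC.[Cl-:3]`, C7 carries Cl3 and stands between a ring nitrogen and a ring carbon with one hydrogen. The substrate's ring is six-membered, with four carbons and two nitrogens, and one of those carbons is a carbonyl carbon. The ring carbon with one hydrogen is bonded to the other ring nitrogen, and that nitrogen carries a side chain with an ethyl group and a cyclopropyl ring on one stereocentre. The nitrogen next to C7 has a second ring neighbour, a carbon that carries an amino group with an ethyl group and a benzene ring with three methyl groups. The other partner is the propylamine, where N5 has two hydrogens and a propyl chain.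

As drawn, the step is an attack by a neutral amine on a chlorine-bearing heteroaryl carbon.

One bond forms, C7-N5, and one breaks, C7-Cl3. On the product side N5 bears a formal positive charge and keeps both hydrogens, and Cl3 is chloride.

A word on terms before the questions: charges and Wiberg bond orders stem from GFN2-xTB. What does C7 look like at the transition state? How far has each bond changed there, and which partner hands charge to the other? How large is the barrier, and where does the step finish?

On the reactant side the substrate has C7-Cl3 of length 1.74 Å at the reactant end of the path. The transition state has lengths of 1.81 Å for C7-N5 and 2.08 Å for C7-Cl3 at the saddle. How much bond is there in each of the two? The same structure carries a C7-N5 bond order of 0.48 and a C7-Cl3 bond order of 0.59.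

Which partner gives electrons? The propylamine has given up charge at the saddle point, and the substrate has taken up charge at the saddle point.

The product side has a C7-N5 length of 1.45 Å at the end of the path.

Now the cost. Before any energy comes in, note that barriers start from the two partners' complex, in gas-phase electronic energy, except where stated. The structures and energies were obtained with OrbMol v2, which is a neural network potential. How high is the climb to the transition state? The calculation puts the step at a barrier that comes to 44.0 kcal/mol. And where does the step finish? For the step as a whole the computed result is a -14.0 kcal/mol reaction energy from the first minimum to the last, the products staying together as an ion pair. The path began from a single initial conformer. The potential was fitted to ωB97M-V in def2-TZVPD. To match DFT on like steps, the energy of the saddle point was lowered by three tenths of a kcal/mol.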